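Student: When somebody quotes "the barrier" of a step, which number do they mean?

Tutor: Take one step and look. Here it is as drawn: `C[C:4](C#N)=[N+:5]=[N-:6].COC(=O)[C:2]#[N:1]>>COC(=O)[C:2]1=[N:1][N:6]=[N:5][C@@:4]1(C)C#N`. On the left, C4 carries a methyl group and a cyano group, and it is double-bonded to N5; N5 is double-bonded to N6, the end atom of the chain. In the partner, C2 carries the ester group and is triple-bonded to N1. Two bonds form, C4-C2 and N6-N1, and the ring that closes holds five atoms: C2, N1, N6, N5 and C4. As drawn, from left to right, this step is a 1,3-dipolar cycloaddition of a diazo compound to a nitrile.

Three questions are open. How high is the climb to the saddle point? From which point does the count start? How far does the figure move with the level of theory and with the medium?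

Let us fix the terms: the level is ωB97M-V/def2-TZVP//B3LYP-D3(BJ)/def2-SVP in the gas phase and the energies are given in electronic energy, unless something else is named; a barrier is counted from the separated molecules. For this saddle point the calculation gives a barrier of 17.0 kcal/mol in electronic energy above the separated molecules at ωB97M-V/def2-TZVP//B3LYP-D3(BJ)/def2-SVP in the gas phase.

Now the starting point. The two partners also form a complex, a minimum at the reactant end of the path, and that minimum is a starting point of its own. The same saddle point then stands at a barrier of 24.1 kcal/mol in electronic energy above the complex of the two partners at ωB97M-V/def2-TZVP//B3LYP-D3(BJ)/def2-SVP in the gas phase. The gap between the two zeros can be stated directly: counted from the complex of the two partners the barrier in electronic energy at B3LYP-D3(BJ)/def2-SVP in the gas phase is 9.3 kcal/mol higher than counted from the separated molecules. Keep basis-set superposition in mind: with a double-zeta basis, partners that sit close use each other's basis functions, so the complex and the saddle point both come out a few kcal/mol too low relative to the separated molecules.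

Next comes the level of theory. Keeping the structures of the saddle point and of the minima on both sides as B3LYP-D3(BJ)/def2-SVP gave them, the barrier in electronic energy above the separated molecules in the gas phase is 14.3 kcal/mol at B3LYP-D3(BJ)/def2-SVP, 16.9 kcal/mol at M06-2X/6-311+G(d,p), 15.2 kcal/mol at M06-2X/6-31G(d), 16.8 kcal/mol at ωB97X-D/def2-SVP and 17.0 kcal/mol at ωB97M-V/def2-TZVP. Each shift can also be taken on its own. Set against B3LYP-D3(BJ)/def2-SVP, M06-2X/6-311+G(d,p)//B3LYP-D3(BJ)/def2-SVP raises the barrier, counted from the separated molecules, by 2.6 kcal/mol, both in electronic energy in the gas phase. The other basis set of that functional comes next. Set against B3LYP-D3(BJ)/def2-SVP, M06-2X/6-31G(d)//B3LYP-D3(BJ)/def2-SVP moves the barrier, counted from the separated molecules, by 0.9 kcal/mol, which counts as about the same, both in electronic energy in the gas phase. A third comparison remains. Set against B3LYP-D3(BJ)/def2-SVP, ωB97X-D/def2-SVP//B3LYP-D3(BJ)/def2-SVP raises the barrier, counted from the separated molecules, by 2.5 kcal/mol, both in electronic energy in the gas phase.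

Last comes the medium, with two continuum models for each of two solvents. Going from the gas phase to a conductor-like polarizable continuum model of toluene at B3LYP-D3(BJ)/def2-SVP, in electronic energy, moves the barrier, counted from the separated molecules, by 0.9 kcal/mol, which counts as about the same; going from the gas phase to the SMD (solvation model based on density) continuum model of toluene at B3LYP-D3(BJ)/def2-SVP, in electronic energy, raises the barrier, counted from the separated molecules, by 1.7 kcal/mol. The second solvent gets the same treatment. Going from the gas phase to a conductor-like polarizable continuum model of acetonitrile at B3LYP-D3(BJ)/def2-SVP, in electronic energy, raises the barrier, counted from the separated molecules, by 1.7 kcal/mol; going from the gas phase to the SMD (solvation model based on density) continuum model of acetonitrile at B3LYP-D3(BJ)/def2-SVP, in electronic energy, raises the barrier, counted from the separated molecules, by 1.5 kcal/mol.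

Where does the step lead? The path carries a reaction energy in electronic energy between the minima at the two ends of the path at B3LYP-D3(BJ)/def2-SVP in the gas phase that comes to 1.1 kcal/mol. It also carries a reaction energy in electronic energy between the minima at the two ends of the path at ωB97M-V/def2-TZVP//B3LYP-D3(BJ)/def2-SVP in the gas phase that comes to -6.5 kcal/mol.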